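`C[C@:5](C(F)(F)F)([CH3:2])[O:6][CH:9]=[O:4]>>C[C:5](C(F)(F)F)=[CH2:2].[O:6]=[CH:9][OH:4]`

`CC(C)[C@@:5](C)([CH3:2])[O:6][CH:9]=[O:4]>>CC(C)[C:5](C)=[CH2:2].[O:6]=[CH:9][OH:4]`

As drawn, from left to right, either reaction is an ester pyrolysis (syn elimination of an acid from a carboxylic or carbonic ester).

One swap separates the two drawings: the trifluoromethyl member has a trifluoromethyl group on C5, and the isopropyl member has an isopropyl group there. Nothing else differs. Both members start from a formate ester of a tertiary alcohol. C5 carries the changed group, a plain methyl group, the methyl carbon C2 that bears H2, and the ester oxygen O6. O6 is bonded to the formyl carbon C9, and C9 carries the carbonyl oxygen O4.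

The bond changes are the same in both members. The H2-O4 bond forms, while the H2-C2 and C5-O6 bonds break. C2-C5 rises to a double bond, O6-C9 rises to a double bond, and C9-O4 drops to a single bond. At the transition state the reacting atoms form a ring of six atoms: C2, H2, O4, C9, O6 and C5.

Note for later: the changed group sits directly on C5, a ring atom that loses its bond to O6, and none of the group's own atoms belongs to the ring.

The trifluoromethyl member gives an alkene with methyl and trifluoromethyl groups on C5 and a methylene end at C2. The isopropyl member gives the alkene with methyl and isopropyl groups on C5 and the same methylene end. Both also give formic acid, with O6 as its carbonyl oxygen and the former H2 on O4.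

No lower barrier is named where the two lie within 1.0 kcal/mol; no structure is optimised anew in the solvent model: the geometries are the gas-phase ones; every barrier below is an electronic energy at B3LYP-D3(BJ)/def2-SVP; either member's barrier starts from the reactant at its lowest located minimum.

The trifluoromethyl member's barrier stands at 45.7 kcal/mol and the isopropyl member's at 38.7 kcal/mol in the gas phase; the gap is 7.0 kcal/mol, and the lower barrier is the isopropyl member's.

For the trifluoromethyl member the barrier in a conductor-like polarizable continuum model of acetonitrile is 45.1 kcal/mol, for the isopropyl member it is 36.5 kcal/mol; the isopropyl member's is the lower by 8.6 kcal/mol.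

Between the gas phase and the conductor-like model of acetonitrile the two barriers move by -0.6 kcal/mol (the trifluoromethyl member) and -2.2 kcal/mol (the isopropyl member); taken as the isopropyl member's barrier less the trifluoromethyl member's, the gap is -7.0 kcal/mol in the gas phase and -8.6 kcal/mol in the conductor-like model of acetonitrile, a move of 1.6 kcal/mol.

Among 157 counted pairs that 169 reactions of the class form, the median size of a barrier's move is 0.6 kcal/mol, that of a gap's move 0.6 kcal/mol; 1.4 kcal/mol or less holds for eight of ten gaps; of the 105 pairs whose gap is called in the gas phase, the order is kept in the conductor-like model of acetonitrile by 99, turned round by none and too close to call for 6; this pair is one of those counted.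

Should a further pair of this class come up, the gap in the gas phase carries over to the conductor-like model of acetonitrile as it is, within 1.4 kcal/mol in eight cases of ten; a single barrier moves no further here than a gap: 0.6 kcal/mol in the median against 0.6 kcal/mol; these numbers are on the change of medium alone, not on how true the continuum model is.

The gap of this pair moves by 1.6 kcal/mol, which lies beyond the 1.4 kcal/mol of eight in ten; the pair's order holds: the isopropyl member has the lower barrier in the gas phase and in the conductor-like model of acetonitrile.

How often such an estimate holds was counted on some computed cases of the class; for further cases it may hold less often.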